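`CS[c:9]1o[cH:4][cH:8][cH:3]1.c1ccc([N:5]=[O:7])cc1`

The ring of atoms in which the bonds change has six members, C4, C8, C3, C9, O7 and N5, in the reaction `CS[c:9]1o[cH:4][cH:8][cH:3]1.c1ccc([N:5]=[O:7])cc1>>CS[C@:9]12O[C@H:4]([CH:8]=[CH:3]1)[N:5](c1ccccc1)[O:7]2`. As drawn, from left to right, this step is a hetero-Diels-Alder reaction of a diene with a heterodienophile. In the drawn reactants, C4 and C9 are the two carbons joined to the oxygen of the five-membered ring, and C9 carries the methylthio group; N5 carries the phenyl group and is doubly bonded to O7. Reading across to the product, C4-N5 and C9-O7 are the two new bonds. C8-C3 rises to a double bond. C4-C8 drops to a single bond, C3-C9 drops to a single bond, and N5-O7 drops to a single bond. The transition state is exo, with phenyl as the reference group.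

One saddle point joins these two sides, and its barrier can be quoted as several numbers. How high is it in bare electronic energy? What becomes of that figure as each further term enters? And where does the path end?

What follows is electronic energy at ωB97M-V/def2-TZVP on geometries from B3LYP-D3(BJ)/def2-SVP in the gas phase, with each barrier counted from the separated molecules, wherever nothing else is named. The calculation finds a 19.8 kcal/mol barrier above the separated molecules, in electronic energy at ωB97M-V/def2-TZVP//B3LYP-D3(BJ)/def2-SVP in the gas phase. With zero-point energy in the count, the step has a 21.0 kcal/mol barrier above the separated molecules, in electronic energy with zero-point energy at ωB97M-V/def2-TZVP//B3LYP-D3(BJ)/def2-SVP in the gas phase. At B3LYP-D3(BJ)/def2-SVP in the gas phase, electronic energy with zero-point energy in place of electronic energy raises the barrier, counted from the separated molecules, by 1.2 kcal/mol. Enthalpy brings a 20.4 kcal/mol barrier above the separated molecules, in enthalpy at ωB97M-V/def2-TZVP//B3LYP-D3(BJ)/def2-SVP in the gas phase. At B3LYP-D3(BJ)/def2-SVP in the gas phase, enthalpy in place of electronic energy moves the barrier, counted from the separated molecules, by 0.6 kcal/mol: the two values count as about the same.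

Free energy comes next, and for this saddle point the computed figure is a 34.8 kcal/mol barrier above the separated molecules, in free energy (harmonic, 1 atm) at ωB97M-V/def2-TZVP//B3LYP-D3(BJ)/def2-SVP in the gas phase. At B3LYP-D3(BJ)/def2-SVP in the gas phase, free energy (harmonic, 1 atm) in place of electronic energy raises the barrier, counted from the separated molecules, by 15.0 kcal/mol. The treatment of low modes after Grimme places each vibration's entropy between that of a harmonic oscillator and that of a free rotor, the softer the vibration the closer to the rotor, while zero-point energy and enthalpy stay harmonic. With low modes handled in this way, the step has a 35.4 kcal/mol barrier above the separated molecules, in free energy (low modes after Grimme, 1 atm) at ωB97M-V/def2-TZVP//B3LYP-D3(BJ)/def2-SVP in the gas phase.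

There remains the standard state. Changing it gives a 33.0 kcal/mol barrier above the separated molecules, in free energy (harmonic, 1 M) at ωB97M-V/def2-TZVP//B3LYP-D3(BJ)/def2-SVP in the gas phase. The low-mode treatment on that standard state gives a 33.5 kcal/mol barrier above the separated molecules, in free energy (low modes after Grimme, 1 M) at ωB97M-V/def2-TZVP//B3LYP-D3(BJ)/def2-SVP in the gas phase.

What remains is where the step leads. The step has a reaction energy that comes to 5.2 kcal/mol between the minima at the two ends of the path, in electronic energy at B3LYP-D3(BJ)/def2-SVP in the gas phase. The path has a reaction energy that comes to -1.8 kcal/mol between the minima at the two ends of the path, in electronic energy at ωB97M-V/def2-TZVP//B3LYP-D3(BJ)/def2-SVP in the gas phase.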